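In `c1ccc([C:3]([CH:4]=[C:1]=[O:10])=[O:5])cc1` a phenyl group sits on the carbonyl carbon C3, and the neighbouring carbon C4 carries one hydrogen and a double bond to the ketene carbon C1, which ends in O10. In `FC(F)(F)[C:2](C(F)(F)F)=[O:7]` the carbonyl carbon C2 bears two trifluoromethyl groups and a double bond to O7. The product side is `FC(F)(F)[C:2]1(C(F)(F)F)[O:5][C:3](c2ccccc2)=[CH:4][C:1](=[O:10])[O:7]1`. As drawn, from left to right, this step is a [4+2] cycloaddition of an alpha-oxoketene with a carbonyl compound to a 1,3-dioxin-4-one.

The left-hand reactant is a ketene with a benzoyl group on C4, and that group brings C3, its oxygen O5 and the phenyl ring. The right-hand reactant is a ketone with six fluorine atoms and no hydrogen. The product contains a new six-membered ring beside the phenyl ring, made of four carbon atoms and two oxygen atoms. O5-C2 forms between the benzoyl oxygen and the ketone carbon. C1-O7 forms between the ketene carbon and the ketone oxygen. No connection between two atoms is gone on the product side. C2-O7 drops to a single bond. O5-C3 drops to a single bond, C4-C1 drops to a single bond, and C3-C4 rises to a double bond. In the product, C2 is bonded to the two ring oxygens O5 and O7 and to both trifluoromethyl groups. C3 bears the phenyl group and is bonded to O5 in the ring. C4 is the ring carbon with the hydrogen. C1 is a ring carbonyl carbon, with O10 outside the ring and O7 as its ring neighbour.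

A reaction energy is the difference between the separate, relaxed molecules of the two sides; electronic energies in the gas phase are used throughout; both levels are run on one set of geometries, from B3LYP-D3(BJ)/def2-SVP. At B3LYP-D3(BJ)/def2-SVP this step's reaction energy is -36.3 kcal/mol; at B3LYP-D3(BJ)/def2-TZVP it is -26.9 kcal/mol; that is a shift of +9.4 kcal/mol. In this class, with 473 steps counted, the median shift is +7.6 kcal/mol, with eight of ten between +6.4 kcal/mol and +9.2 kcal/mol; this step, one of those counted, lies over that span. For a further step of this class, add 7.6 kcal/mol to its reaction energy at B3LYP-D3(BJ)/def2-SVP to estimate the one at B3LYP-D3(BJ)/def2-TZVP, with a margin of 1.6 kcal/mol, as far as that span reaches from the median; it is the shift's spread that the margin measures: how near either level comes to the true value is another matter. Worked on this step, -36.3 kcal/mol plus 7.6 kcal/mol makes -28.7 kcal/mol; the calculation at B3LYP-D3(BJ)/def2-TZVP has -26.9 kcal/mol; the difference, 1.8 kcal/mol, is outside the margin. With the geometries unchanged, a better level, ωB97M-V/def2-TZVP, gives this step a reaction energy of -33.2 kcal/mol.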